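Start with what you can read off the drawing, for the first member: `[Cl:2][C:5][Cl:3].CC(C)(c1cccc(F)c1)[C:7]#[CH:1]>>CC(C)(c1cccc(F)c1)[C:7]1=[CH:1][C:5]1([Cl:2])[Cl:3]`. C5 carries two chlorines and nothing else. C1 is the terminal alkyne carbon and bears a hydrogen. C7 is the inner alkyne carbon, joined to a quaternary carbon with two methyl groups and a 3-fluorophenyl ring. Two bonds form: C5-C1 and C5-C7. The product as drawn holds a three-membered ring.

Now the second alkyne: `[CH:1]#[C:7]C(C)(C)OC(=O)OC`. What has changed? One group. The ring has gone, and the quaternary carbon carries a methoxycarbonyloxy group, attached through oxygen. You find the change one atom away from C7, on neither of the atoms that gain a bond.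

What would you expect from the structures alone? The forecaster reasoned that the alkyne would act as the electron donor toward the carbene. It expected the oxygen of the methoxycarbonyloxy group to drain density from the triple bond. It thought a carbon substituent would withdraw far less than an oxygen. It also argued that the large ring could offer an attractive contact to the chlorines at the transition state. The forecaster expected the 3-fluorophenyl member to have the lower barrier, and it guessed a size for the gap.

The level is ωB97M-V/def2-TZVP//B3LYP-D3(BJ)/def2-SVP in the gas phase, the energies are given in electronic energy and a barrier is counted from the separated molecules, unless something else is named. The blind forecast that the 3-fluorophenyl member would have the lower barrier holds: the barrier in electronic energy above the separated molecules at ωB97M-V/def2-TZVP//B3LYP-D3(BJ)/def2-SVP in the gas phase for the methoxycarbonyloxy member, 3.0 kcal/mol, is higher than that for the 3-fluorophenyl member, 1.8 kcal/mol. How wide is the gap? In the calculation, the barrier in electronic energy above the separated molecules at ωB97M-V/def2-TZVP//B3LYP-D3(BJ)/def2-SVP in the gas phase of the 3-fluorophenyl member lies 1.2 kcal/mol below that of the methoxycarbonyloxy member. The blind forecast of 1.3 kcal/mol for the gap by which the 3-fluorophenyl member would lie below the other, both barriers taken in electronic energy above the separated molecules at ωB97M-V/def2-TZVP//B3LYP-D3(BJ)/def2-SVP in the gas phase, came out 0.1 kcal/mol too large, which counts as a hit.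

Now you look inside the two transition states. By bond order is meant the Wiberg bond order in the IAO basis, by charge the IAO charge, at B3LYP-D3(BJ)/def2-SVP. The transition state is early in both members. Which bonds do you ask about? C7 stands one atom from the changed group, giving you C5-C7, and then you turn to C5-C1 at the terminal carbon. The two members are about the same in the share of its change in bond order that C5-C1 has made, the share of its change in bond order that C5-C7 has made, the charge on C5 and the charge on C7, all at the transition state.

Where, then, do you find a difference? Look at the terminal carbon: the charge on C1 at the transition state of the methoxycarbonyloxy member, -0.16 e, is more positive than that at the transition state of the 3-fluorophenyl member, -0.20 e.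

And where does the step end? The reaction energy in electronic energy between the separate, relaxed molecules of the two sides at ωB97M-V/def2-TZVP//B3LYP-D3(BJ)/def2-SVP in the gas phase for the methoxycarbonyloxy member, -69.2 kcal/mol, and that for the 3-fluorophenyl member, -68.3 kcal/mol, are about the same.

How far does the effect hang on the method? Set this beside the barriers you have already met: the barrier in electronic energy above the separated molecules at B3LYP-D3(BJ)/def2-SVP in the gas phase for the 3-fluorophenyl member, -3.4 kcal/mol, is lower than that for the methoxycarbonyloxy member, -1.9 kcal/mol.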